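The forecaster could see the two structures, which bonds change, the level of theory and the medium, but it could see no number from the calculation. The step as drawn is `CC(=O)[N-:6]/[N+:8](C)=[N:4]/C(F)F.C[CH:3]=[CH2:5]>>CC(=O)[N:6]1[N:8](C)[N:4](C(F)F)[C@@H:3](C)[CH2:5]1`. As drawn, from left to right, this step is a 1,3-dipolar cycloaddition of an azimine to an alkene. Partner A is `CC(=O)[N-:6]/[N+:8](C)=[N:4]/C(F)F`, which bears N4, N6 and N8, and partner B is `[CH2:5]=[CH:3]C`, which bears C3 and C5.

Read off the drawing, N8 stands in the middle of the three-nitrogen chain and carries a methyl group and the formal positive charge. N6 at one end carries the acetyl group and the formal negative charge. N4 at the other end carries the difluoromethyl group. In partner B, C3 is the internal alkene carbon with the methyl group, and C5 is the terminal methylene end. Two new bonds form, N4-C3 and N6-C5, and they close a ring of five atoms.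

The forecaster reasoned that partner B would offer small electronic help. It expected the main cost to lie in bending partner A and in pyramidalizing the alkene carbons. The forecaster reasoned that the acetyl group would drain electron density from N6 and that the difluoromethyl group would withdraw it from N4. It concluded that neither end would be strongly nucleophilic, and that partner A would have to distort appreciably before bonding paid back. The forecaster inferred its barrier from these costs. For the geometry, the forecaster reasoned that the methyl-bearing carbon C3 would be less able to pyramidalize. N4-C3 should therefore be the longer contact, and the terminal carbon C5 should give the shorter contact N6-C5. Both contacts should stay above their final lengths, and the forecaster pictured a central transition state midway between reactants and products.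

Now to the calculation. Unless something else is named, barriers are counted from the separated molecules and given in electronic energy, in the gas phase, at ωB97M-V/def2-TZVP//B3LYP-D3(BJ)/def2-SVP. The climb to the saddle point comes out as a barrier of 14.8 kcal/mol at ωB97M-V/def2-TZVP//B3LYP-D3(BJ)/def2-SVP in the gas phase, in electronic energy, above the separated molecules. The blind forecast of 16.0 kcal/mol for the barrier in electronic energy above the separated molecules at ωB97M-V/def2-TZVP//B3LYP-D3(BJ)/def2-SVP in the gas phase lies 1.2 kcal/mol over the calculated value and counts as a hit. Once the ring has closed, the balance of the step stands at a reaction energy of -57.6 kcal/mol at ωB97M-V/def2-TZVP//B3LYP-D3(BJ)/def2-SVP in the gas phase, in electronic energy, between the separate, relaxed molecules of the two sides.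

The transition state on this endo path has a single imaginary frequency of 329i cm-1. Of the stretching of the two forming bonds in the imaginary mode, N4-C3 makes up 49%. One contact to check in the optimised structure is N4-C3 measuring 2.20 Å at the transition state. The forecast of 2.28 Å for N4-C3 is 0.08 Å longer than the calculated value and counts as a hit. The other contact is N6-C5 measuring 2.09 Å. The forecast of 2.14 Å for N6-C5 is 0.05 Å longer than the calculated value and counts as a hit. N6-C5 at the transition state, 2.09 Å, is shorter than N4-C3, 2.20 Å. For comparison, the ring bonds show N4-C3 measuring 1.48 Å at the product end of the path and N6-C5 measuring 1.46 Å.

The charges are IAO charges and the bond orders are of Wiberg's kind, in the IAO basis, at B3LYP-D3(BJ)/def2-SVP. Along the path the bonds change in one stage. At the saddle point the two new bonds show a bond order of 0.34 for N4-C3 at the transition state and a bond order of 0.38 for N6-C5. The bonds already present in the partners show a bond order of 1.28 for N4-N8, a bond order of 1.48 for C3-C5 and a bond order of 1.26 for N6-N8. Charge has moved between the partners as well: partner A has taken up 0.10 e of charge at the transition state, and partner B has given up 0.10 e of charge at the transition state. For progress along each new bond, N4-C3 stands at 36% of its change in bond order at the transition state, and N6-C5 stands at 39% of its change in bond order. At the transition state, N6-C5 and N4-C3 are about equally far along. The two forming bonds have made 37% of their change in bond order on average at the transition state. The blind forecast that the transition state would be central does not hold: the saddle point is early.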